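How much of this reaction can someone work out from the drawn structures alone, and how far off would that reasoning be?

Begin with what the forecaster could see, and what not. It had the structures, the bonds that change, the level and the medium. It could not see a single energy, length or bond order from the calculation. What lay in front of it was this reaction: `Cl[C:9]#[N+:2][N-:5]c1ccccc1.Clc1cccc([C:8]#[CH:4])c1>>Clc1cccc(-[c:8]2[n:5](-c3ccccc3)[n:2][c:9](Cl)[cH:4]2)c1`.

The step drawn here, read from left to right, is a 1,3-dipolar cycloaddition of a nitrile imine to an alkyne.

Partner A is `Cl[C:9]#[N+:2][N-:5]c1ccccc1`, which bears N2, N5 and C9, and partner B is `[CH:4]#[C:8]c1cccc(Cl)c1`, which bears C4 and C8. Read partner A along its chain. Chlorine is attached to C9, C9 is triply bonded to N2, and N2 is joined to N5, which carries the phenyl ring. N2 bears the formal positive charge and N5 the formal negative one. In partner B, C8 carries the chlorophenyl ring, C4 is the terminal carbon with its hydrogen, and the two are triply bonded. C9-C4 forms and N5-C8 forms, and these two new bonds close a five-membered ring made of C9, N2, N5, C8 and C4.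

Now follow the forecaster's thinking. The forecaster reasoned that the chlorine on C9 should lower the frontier orbitals of partner A and make C9 a good electrophile. It reasoned that the phenyl ring on N5 should spread out the negative charge and temper that nitrogen a little. The forecaster expected a low but not negligible climb from the separated molecules, since nitrile imines should join terminal alkynes readily and the change of geometry should be small. The forecaster judged that C9 should carry the larger orbital coefficient, so C9-C4 should be the more advanced of the two forming bonds. It reasoned that N5-C8 should lag, with the phenyl-bearing nitrogen meeting the aryl-bearing carbon in a less favourable contact. The forecaster concluded that a low barrier and a strongly exothermic ring closure should make the transition state early, with both forming bonds still long.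

Now to the calculation. The path runs in one stage, and its transition state has a single imaginary frequency of 242i cm-1.

Next, the heights. For these, here the level is ωB97M-V/def2-TZVP//B3LYP-D3(BJ)/def2-SVP in the gas phase, energies are told in electronic energy and a barrier is measured from the separated molecules, save where something else is named. Starting from the complex of the two partners, the calculation gives a 9.6 kcal/mol barrier at ωB97M-V/def2-TZVP//B3LYP-D3(BJ)/def2-SVP in the gas phase, in electronic energy, above the complex of the two partners. Starting from the separated molecules, a second functional gives a 2.7 kcal/mol barrier at ωB97X-D/def2-TZVP//B3LYP-D3(BJ)/def2-SVP in the gas phase, in electronic energy, above the separated molecules. The barrier to carry forward is a 1.7 kcal/mol barrier at ωB97M-V/def2-TZVP//B3LYP-D3(BJ)/def2-SVP in the gas phase, in electronic energy, above the separated molecules. The blind forecast of 11.0 kcal/mol for the barrier in electronic energy above the separated molecules at ωB97M-V/def2-TZVP//B3LYP-D3(BJ)/def2-SVP in the gas phase proved 9.3 kcal/mol too high.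

Beyond the saddle point the path runs on to the product, and for the whole step the calculation has a -116.3 kcal/mol reaction energy at ωB97M-V/def2-TZVP//B3LYP-D3(BJ)/def2-SVP in the gas phase, in electronic energy, between the separate, relaxed molecules of the two sides.

What goes into the barrier? Bending each partner into its shape at the transition state carries a price: the electronic distortion energy of partner B at B3LYP-D3(BJ)/def2-SVP in the gas phase, 2.8 kcal/mol, is smaller than that of partner A, 5.6 kcal/mol. Opposite that price stands an electronic interaction energy of -12.4 kcal/mol between the two distorted partners at the transition state at B3LYP-D3(BJ)/def2-SVP in the gas phase.

Now look at the geometry of the saddle point, one forming bond at a time. The optimised structure has C9-C4 measuring 2.34 Å at the transition state. The forecast of 2.20 Å for C9-C4 proved 0.14 Å too short, which counts as a hit. On the nitrogen side, the same structure has N5-C8 measuring 2.75 Å. The forecast of 2.40 Å for N5-C8 proved 0.35 Å too short. For scale, the path ends with C9-C4 measuring 1.41 Å at the product end of the path and N5-C8 measuring 1.38 Å.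

Lengths are one measure of the bonds, and electron counts are another: the bond orders are of Wiberg's kind, in the IAO basis and the charges are IAO charges, at B3LYP-D3(BJ)/def2-SVP. The bond order of C9-C4 at the transition state, 0.20, is larger than that of N5-C8, 0.09. Within the two partners, the saddle point has a bond order of 1.44 for N2-N5 at the transition state, a bond order of 2.01 for C9-N2 and a bond order of 2.63 for C4-C8. Between the partners, partner A has given up 0.03 e of charge at the transition state, and partner B has taken up 0.03 e of charge at the transition state.

The motion across the saddle point adds its own view of the two forming bonds. Of the stretching of the two forming bonds in the imaginary mode, C9-C4 makes up 77%. Along the path N5-C8 lags behind C9-C4.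

That leaves the question of where on the path the saddle point stands. C9-C4 has made 15% of its change in bond order at the transition state, and N5-C8 has made 7% of its change in bond order. The two forming bonds have made 11% of their change in bond order on average. The blind forecast that the transition state would be early holds: the transition state is early.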